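In `CN(C)c1ccc([C:8]#[C:2][CH2:9][O:6][S:4]C)cc1>>CN(C)c1ccc([C:8]([S@:4](C)=[O:6])=[C:2]=[CH2:9])cc1` there is one bond to make and one to break: C8-S4 forms and C9-O6 breaks, which moves the sulfur end of the chain onto the alkyne carbon that carries the benzene ring. The starting material is a benzene ring with two groups on opposite carbons. One is a dimethylamino group, whose nitrogen carries two methyl groups. The other is a chain that begins at C8. C8 is triple-bonded to C2, C2 is singly bonded to the methylene carbon C9, C9 holds O6, and O6 holds S4, which ends in a methyl group. The oxygen and the sulfur are joined to one another, the carbon taking the sulfur bears the benzene ring directly, and C9 carries two hydrogens and no other group. At the transition state the reacting atoms C8, C2, C9, O6 and S4 form a ring of five atoms. C2-C9 rises to a double bond and C8-C2 drops to a double bond, which leaves C2 with double bonds on both sides and C9 as a methylene end. O6-S4 rises to a double bond, which leaves S4 bearing oxygen, its methyl group and C8, and the product is drawn with one fixed handedness at sulfur. We have computed 35 reactions of this reaction's class ourselves and counted them into a card (a summary in numbers, counted over reactions of one class); as drawn, each of them is a [2,3]-sigmatropic rearrangement of a propargylic sulfenate to an allenyl sulfoxide; these reactions all start from a propargylic methanesulfenate with a group on the alkyne's end carbon or the carbon that bears oxygen, or a propargylic sulfenate with a group on the alkyne's end carbon and a CH2 group on sulfur. Energies are electronic energies at ωB97M-V/def2-TZVP//B3LYP-D3(BJ)/def2-SVP in the gas phase; a barrier counts from the minimum at the reactant end of the path. Half of the card's barriers lie under 22.0 kcal/mol, half over it; the middle eight tenths reach from 15.6 kcal/mol to 23.9 kcal/mol. The card's test on itself: each member is left out in turn and given the median of the others; the mean absolute error is 1.9 kcal/mol, and 74% of the estimates lie within two kcal/mol. Made without this reaction, the estimate is 22.0 kcal/mol. This reaction's calculated barrier is 23.8 kcal/mol. Of the card's barriers eight in ten fill a range, and this one lies at its upper edge, within 0.1 kcal/mol of that end. 1.8 kcal/mol too low: so the estimate came out, a miss about as large as the card's mean error of 1.9 kcal/mol. At the saddle point, C8-S4 spans 2.08 Å to 2.57 Å over the card's middle eight tenths, is estimated at 2.31 Å and calculated at 2.35 Å; C9-O6 spans 1.77 Å to 1.97 Å over the card's middle eight tenths, is estimated at 1.92 Å and calculated at 1.97 Å.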